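`CC(=O)O[C@H]1C[C@H:3]2[N:1]=[N:8][C@@H:2]1[CH:7]=[N:5]2>>CC(=O)O[C@H]1C[CH:3]=[N:5][CH:7]=[CH:2]1.[N:8]#[N:1]`

`C1C[C@H:3]2[N:1]=[N:8][C@@H:2]1[CH:7]=[N:5]2>>C1C[CH:3]=[N:5][CH:7]=[CH:2]1.[N:8]#[N:1]`

Taken from left to right as drawn, each of the two reactions is a retro-Diels-Alder loss of dinitrogen from the bridged adduct of an azine and an alkene or allene.

The single change between the two reactions is one substituent: the acetoxy member carries an acetoxy group on a ring carbon where the hydrogen member carries a hydrogen. The left-hand side of each reaction is one bridged molecule, a six-membered ring of five carbons and one nitrogen with a two-nitrogen bridge across it. N1 is bonded to C3, N8 to C2, and N1 and N8 are joined by a double bond. The right-hand side of each reaction is two molecules: dinitrogen and a six-membered ring of the same atoms, now unbridged. C2-N8 and N1-C3 are gone, and N8-N1 stands alone as the triple bond of dinitrogen. In the ring, C2-C7 rises to a double bond, C3-N5 rises to a double bond, and N5-C7 drops to a single bond. The carbon that holds the changed group has no bond that changes. On each side it is bonded to C2, a bridgehead on the left and a doubly bonded ring carbon on the right, and a methylene carbon separates it from C3.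

Either member's reaction energy is a difference between the separate, relaxed molecules of the two sides: right-hand side less left-hand side; reaction energies are ranked with their signs, the more negative being the lower, and not ranked at 1.0 kcal/mol or less apart; what is compared throughout is the electronic reaction energy at B3LYP-D3(BJ)/def2-SVP; the same structures, those optimised in the gas phase, are used in both media.

For the reaction energy in the gas phase the calculation returns -31.5 kcal/mol for the acetoxy member and -30.2 kcal/mol for the hydrogen member: the acetoxy member is lower in reaction energy by 1.3 kcal/mol.

The acetoxy member has a reaction energy of -29.4 kcal/mol in a conductor-like polarizable continuum model of acetonitrile, the hydrogen member one of -27.3 kcal/mol: the acetoxy member is lower in reaction energy by 2.1 kcal/mol.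

On paper, the hydrogen member's reaction forwards and the acetoxy member's backwards add up to an exchange, whose energy is the hydrogen member's reaction energy less the acetoxy member's.

The acetoxy member's reaction energy shifts by +2.1 kcal/mol between the gas phase and the conductor-like model of acetonitrile; the hydrogen member's shifts by +2.9 kcal/mol; the difference reads +1.3 kcal/mol in the gas phase and +2.1 kcal/mol in the conductor-like model of acetonitrile and so changes by 0.8 kcal/mol.

In this class, where 416 pairs of 385 reactions are counted, the median sizes are 2.4 kcal/mol for the shift of a reaction energy and 0.3 kcal/mol for the change of a difference; in eight pairs out of ten the change stays at 0.7 kcal/mol or less; for the 191 pairs that can be ranked in the gas phase, the ranking in the conductor-like model of acetonitrile is the same in 157, reversed in none and too close to call in 34; the pairs counted for the class include this pair.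

Looking ahead to the next pair of this class, no correction is applied: the difference in the gas phase is taken over in the conductor-like model of acetonitrile, and eight times out of ten that misses by 0.7 kcal/mol or less; the ranking is kept in 157 of 191 ranked pairs; one reaction energy alone shifts by 2.4 kcal/mol in the median, at least double the 0.3 kcal/mol of a difference; agreement between the two settings is counted; the accuracy of the continuum model is a separate matter.

In this pair the difference changes by 0.8 kcal/mol, outside the rule's 0.7 kcal/mol; in the gas phase as in the conductor-like model of acetonitrile, the lower reaction energy belongs to the acetoxy member.

How often such an estimate holds was counted on some computed cases of the class; for further cases it may hold less often.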